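How does the ring in this molecule come open, and how high is the barrier on the way?

Let us read the drawing together: `C[Si](C)(C)C[C@@:2]1(C)[CH:4]=[CH:5][C:8]1=O>>C[Si](C)(C)C/[C:2](C)=[CH:4]/[CH:5]=[C:8]=O`. The reactant holds a four-membered ring. Go round it by the labels: C2, C4, C5, C8 and back to C2. C2 is the ring carbon with two groups on it, a methyl group and a methylene that leads to a silicon with three methyl groups. So C2 carries no hydrogen, while C4 and C5 carry one each and are joined by the ring's double bond. C8 bears the carbonyl oxygen and is bonded to both C2 and C5.

Now the right-hand side. The ring is gone, and an open chain runs C2, C4, C5, C8, with the oxygen on C8 at its end. C8-C2 breaks. C4-C2 rises to a double bond. C5-C4 drops to a single bond. C8-C5 rises to a double bond. On the left C2 has four carbon neighbours, and on the right it has three. C8 has three neighbours on the left, C2, C5 and the oxygen, and two on the right, C5 and the oxygen. The silicon and its three methyl groups are drawn the same on both sides.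

As drawn, from left to right, this step is an electrocyclic ring opening of a cyclobutenone to a vinylketene.

The drawing leaves open how the energy runs along the way. What follows is electronic energy at B3LYP-D3(BJ)/def2-SVP in the gas phase wherever nothing else is named, with each barrier counted from the minimum at the reactant end of the path. The bond orders are of Wiberg's kind, in the IAO basis. The bond to watch is C8-C2. Take the atoms C8 and C2: at 5% of the stretch of the path in which the bonds change the electronic energy at B3LYP-D3(BJ)/def2-SVP in the gas phase is 7.5 kcal/mol above the minimum at the reactant end of the path, with C8-C2 at 1.68 Å (bond order 0.84).

Where does the transition state lie? The transition state lies at 59% of the stretch of the path in which the bonds change.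

How high is it? The calculation finds a barrier of 24.9 kcal/mol at B3LYP-D3(BJ)/def2-SVP in the gas phase, in electronic energy, above the minimum at the reactant end of the path. Beside it stands a barrier of 28.7 kcal/mol at ωB97M-V/def2-TZVP//B3LYP-D3(BJ)/def2-SVP in the gas phase, in electronic energy, above the minimum at the reactant end of the path.

How far has C8-C2 come at the transition state? Early or late is judged here by the bond order: the breaking bond has come 57% of its way at the transition state (early under 40%, late over 60%), which makes it central; the place on the way, in per cent of the stretch, is a second measure.

And where on the path has C8-C2 made half of its change? C8-C2 has made half of its change by 55% of the stretch of the path in which the bonds change. The path runs in one stage.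

Now look again at the atoms C8 and C2: at 98% of the stretch of the path in which the bonds change the electronic energy at B3LYP-D3(BJ)/def2-SVP in the gas phase is 12.8 kcal/mol above the minimum at the reactant end of the path, with C8-C2 at 2.45 Å (bond order 0.11). The path goes on beyond the point at 98% of that stretch: the energy there is still 18.7 kcal/mol above the minimum at the product end of the path. The computed step has a -5.9 kcal/mol reaction energy at B3LYP-D3(BJ)/def2-SVP in the gas phase, in electronic energy, between the minima at the two ends of the path.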